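The exam question asks us to follow `C=C[C:9]#[N+:5][O-:3].C[C@@H](Br)[CH:8]=[O:7]>>C=C[C:9]1=[N:5][O:3][C@H:8]([C@@H](C)Br)[O:7]1` along its path from the reactant end to the product end.

Two bonds have to be made: C9-O7 forms and O3-C8 forms. The drawing shows nothing broken outright. O7-C8 drops to a single bond. C9-N5 is drawn triple on the left and double on the right. On the left, N5 carries a formal positive charge and O3 a formal negative charge; on the right, both atoms are neutral.

The structures say what the connections must be. In one partner, N5 stands between C9 and O3, and C9 carries the vinyl group. In the other partner, C8 carries one hydrogen, O7 and the carbon bearing bromine and the methyl group. O3 is bound to N5 alone on the left, and to N5 and C8 on the right. O7 is bound to C8 alone on the left, and to C8 and C9 on the right. The three atoms C9, N5 and O3 and the two atoms C8 and O7 make up the ring of five atoms in the product, and C8 is a new stereocentre there. The vinyl group is drawn alike on both sides.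

The step drawn here, read from left to right, is a 1,3-dipolar cycloaddition of a nitrile oxide to a carbonyl group.

Two things remain for the calculation: the place of the transition state and its height. In all that comes, barriers are counted from the complex of the two partners; unless something else is named they are given in electronic energy, in the gas phase, at B3LYP-D3(BJ)/def2-SVP. Bond orders are Wiberg bond orders in the IAO basis.

The atoms to watch in the calculation are C9, O7, O3 and C8: at 27% of the stretch of the path in which the bonds change the electronic energy at B3LYP-D3(BJ)/def2-SVP in the gas phase is 13.4 kcal/mol above the complex of the two partners, with C9-O7 at 2.13 Å (bond order 0.15), O3-C8 at 2.25 Å (0.18).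

Where does the transition state lie? The transition state comes at 41% of the stretch of the path in which the bonds change. How far have the bond changes come there? Judged by how far the bond changes have come at the transition state, 30% on average (under 40% early, over 60% late), the transition state is early; the per cent of the stretch says where it lies on the way, which is another measure. The path has a single stage.

How high is the transition state? The calculation gives a barrier of 15.4 kcal/mol in electronic energy above the complex of the two partners at B3LYP-D3(BJ)/def2-SVP in the gas phase. Beside it stands a barrier of 15.7 kcal/mol in electronic energy above the complex of the two partners at ωB97M-V/def2-TZVP//B3LYP-D3(BJ)/def2-SVP in the gas phase.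

Then C9 and C8 are the atoms to look at again, with O7 and O3 as their new neighbours: at 51% of the stretch of the path in which the bonds change the electronic energy at B3LYP-D3(BJ)/def2-SVP in the gas phase is 14.0 kcal/mol above the complex of the two partners, with C9-O7 at 1.85 Å (bond order 0.46), O3-C8 at 2.05 Å (0.39).

At 51% of that stretch the path is not yet at its end: the energy there lies 40.9 kcal/mol above the minimum at the product end of the path. For the whole step the calculation finds a reaction energy in electronic energy between the minima at the two ends of the path at B3LYP-D3(BJ)/def2-SVP in the gas phase that comes to -26.9 kcal/mol. With the geometries unchanged, a better level, ωB97M-V/def2-TZVP, gives this step a reaction energy of -36.8 kcal/mol.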